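Start with what is on the page. One partner, `CC(C)/[CH:3]=[S+:7]/[O-:2]`, has an isopropyl group on C3, and C3 is double-bonded to S7. S7 carries the formal plus charge, and O2 on S7 carries the formal minus charge. The other partner, `Brc1ccc([CH:5]=[CH2:4])cc1`, is an alkene with a bare methylene end at C4 and the 4-bromophenyl group on C5. That group is a six-membered carbon ring with bromine opposite the point of attachment.

The whole reaction as drawn is `CC(C)/[CH:3]=[S+:7]/[O-:2].Brc1ccc([CH:5]=[CH2:4])cc1>>CC(C)[C@H:3]1[S:7][O:2][C@@H:5](c2ccc(Br)cc2)[CH2:4]1`. Two bonds form, C3-C4 and O2-C5, and C3, C4, C5, O2 and S7 then make up a ring of five atoms. C3-S7 drops to a single bond, and C4-C5 drops to a single bond.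

Now make the one change. The second alkene is `c1coc([CH:5]=[CH2:4])c1`, with the 2-furyl group on C5 in place of the 4-bromophenyl group. This group is a five-membered ring holding one oxygen, joined to C5 at the carbon beside that oxygen. The isopropyl partner stays as it was.

The change therefore sits directly on an atom that gains a bond. C5 takes up O2, C4 next to it takes up C3, and C3 is one atom further off. A chemist holding the two flasks has some plain questions. What happens to the barrier? Does the swap touch O2-C5 alone, or C3-C4 as well? Do the two new bonds grow evenly?

The barrier comes first, and a word on the energies goes before it: barriers are counted from the separated molecules; unless something else is named they are given in electronic energy, in the gas phase, at ωB97M-V/def2-TZVP//B3LYP-D3(BJ)/def2-SVP. In the calculation, going from the 2-furyl member to the 4-bromophenyl member raises the barrier in electronic energy above the separated molecules at ωB97M-V/def2-TZVP//B3LYP-D3(BJ)/def2-SVP in the gas phase by 1.6 kcal/mol, from 13.9 kcal/mol to 15.5 kcal/mol.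

Next come the two transition states, where the reacting atoms form a ring of five atoms, endo in each member. For the bonds and atoms, the bond orders are of Wiberg's kind, in the IAO basis and the charges are IAO charges, at B3LYP-D3(BJ)/def2-SVP. As an overall view, the two members are about the same in the mean share of their change in bond order that the two forming bonds have made and the charge on C4, all at the transition state.

What differs lies in the detail. The group stands on C5, and the bond to look at is O2-C5, set against C3-C4. Here at the transition state of the 4-bromophenyl member, C3-C4 is further along than O2-C5, and at the transition state of the 2-furyl member, O2-C5 is less advanced than C3-C4. How evenly do the two bonds change? The synchronicity at the transition state of the 2-furyl member, 0.44, is smaller than that at the transition state of the 4-bromophenyl member, 0.60.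

Then the charges, starting on the carbon that holds the group: the charge on C5 at the transition state of the 4-bromophenyl member, -0.08 e, is more positive than that at the transition state of the 2-furyl member, -0.13 e. At the other end of that new bond, the charge on O2 at the transition state of the 2-furyl member, -0.78 e, is more negative than that at the transition state of the 4-bromophenyl member, -0.75 e. At C3, on the other new bond, the charge on C3 at the transition state of the 2-furyl member, -0.30 e, is more negative than that at the transition state of the 4-bromophenyl member, -0.27 e.

Where on the path do these saddle points stand? The transition state is early in both members. And where does the step end? For the computed products, the reaction energy in electronic energy between the separate, relaxed molecules of the two sides at ωB97M-V/def2-TZVP//B3LYP-D3(BJ)/def2-SVP in the gas phase for the 2-furyl member, -32.8 kcal/mol, is higher than that for the 4-bromophenyl member, -35.8 kcal/mol. The calculation also holds a second pair of barriers for these two members: the barrier in electronic energy above the separated molecules at B3LYP-D3(BJ)/def2-SVP in the gas phase for the 2-furyl member, 3.0 kcal/mol, and that for the 4-bromophenyl member, 3.9 kcal/mol, are about the same.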